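`C[C@@]1(C(F)(F)F)C[C@:7]2(C)[N:9]=[CH:8][C@H:2]1[N:3]=[N:4]2`

Two bonds have to break, C7-N4 and N3-C2, and no bond forms between atoms that were apart. The remaining changes are changes of order. N4-N3 rises to a triple bond, C7-N9 rises to a double bond, C2-C8 rises to a double bond, and C8-N9 drops to a single bond. The reactant `C[C@@]12C[C@@](C)(C(F)(F)F)[C@@H](C=N1)N=N2` ends as `CC1=NC=C[C@](C)(C(F)(F)F)C1` and `N#N`. The ring left in the product has six members, one of them nitrogen, and one of its carbons keeps both the methyl and the trifluoromethyl group.

As drawn, from left to right, this step is a retro-Diels-Alder loss of dinitrogen from the bicyclic adduct of an azine and an alkene.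

A careful reader now has questions. How high is the saddle point of this step? In which kind of energy is that height given? And from which starting point is it counted? One word, barrier, covers all of these, so each has to be asked for separately.

For a start, barriers are counted from the reactant at its lowest located minimum; unless something else is named they are given in electronic energy, in the gas phase, at ωB97M-V/def2-TZVP//B3LYP-D3(BJ)/def2-SVP. On that footing the step has a barrier of 10.4 kcal/mol in electronic energy above the reactant at its lowest located minimum at ωB97M-V/def2-TZVP//B3LYP-D3(BJ)/def2-SVP in the gas phase.

What does that figure leave out? Each kind of energy has to be taken in turn, beginning with the zero-point energy. Going from electronic energy to electronic energy with zero-point energy at B3LYP-D3(BJ)/def2-SVP in the gas phase lowers the barrier, counted from the reactant at its lowest located minimum, by 1.9 kcal/mol. The step then shows a barrier of 8.5 kcal/mol in electronic energy with zero-point energy above the reactant at its lowest located minimum at ωB97M-V/def2-TZVP//B3LYP-D3(BJ)/def2-SVP in the gas phase.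

Enthalpy is the next kind to ask about. The enthalpy of activation is the enthalpy of the saddle point minus the enthalpy of the reactant, with the vibrational and thermal terms counted in both. Going from electronic energy to enthalpy at B3LYP-D3(BJ)/def2-SVP in the gas phase lowers the barrier, counted from the reactant at its lowest located minimum, by 1.6 kcal/mol. Placed on the same footing as before, this is a barrier of 8.8 kcal/mol in enthalpy above the reactant at its lowest located minimum at ωB97M-V/def2-TZVP//B3LYP-D3(BJ)/def2-SVP in the gas phase.

What becomes of the saddle point in free energy? The calculation puts it at a barrier of 8.3 kcal/mol in free energy (harmonic, 1 atm) above the reactant at its lowest located minimum at ωB97M-V/def2-TZVP//B3LYP-D3(BJ)/def2-SVP in the gas phase. Does the treatment of the low modes alter that figure? The answer stands in a barrier of 8.3 kcal/mol in free energy (low modes after Grimme, 1 atm) above the reactant at its lowest located minimum at ωB97M-V/def2-TZVP//B3LYP-D3(BJ)/def2-SVP in the gas phase. And does the standard state alter it? For that setting the step has a barrier of 8.3 kcal/mol in free energy (low modes after Grimme, 1 M) above the reactant at its lowest located minimum at ωB97M-V/def2-TZVP//B3LYP-D3(BJ)/def2-SVP in the gas phase.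

One question remains: the starting point of the count. This step begins from one molecule, with no partner to be separated from it. Still, the path traced back from the saddle point ends in a minimum of its own, and that end is a second place to count from. Here the step has a barrier of 10.4 kcal/mol in electronic energy above the minimum at the reactant end of the path at ωB97M-V/def2-TZVP//B3LYP-D3(BJ)/def2-SVP in the gas phase.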